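What bonds change in the step `[c:2]1c(OC[CH:8]=[CH2:9])cc2CN3c4c(CN(c2c1)C3)cc(cc4)O>>c1c(O)ccc2N3CN(c4c[c:2]5[C@H:8](COc5cc4C3)[CH2:9])Cc12`, and how high is its barrier?

C8-C2 has to form, and no bond is drawn as breaking. C9-C8 falls to a single bond. C2 is a ring carbon that carries the unpaired electron, and its neighbour in the ring bears the oxygen of the allyl group. That oxygen is joined through a methylene group to C8, the inner alkene carbon, and C9 is the terminal alkene carbon. The drawing puts the new bond on C8 and leaves C9 outside the new ring, as a methylene group with the unpaired electron. The hydroxyl group stands on the other benzene ring, and neither it nor the two bridged nitrogens carry a reacting atom.

The drawing shows a closure of a five-membered ring by an aryl radical at an allyl group.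

Two questions are open about the geometry. How much has C9-C8 changed at the transition state, and how far apart are C8 and C2 there? For the alkene bond, the computation returns C9-C8 measuring 1.32 Å at the path's reactant end, C9-C8 at 1.34 Å at the transition state and C9-C8 at 1.48 Å at the path's product end. The forming bond shows C8-C2 at 2.31 Å at the transition state, and the optimised product has C8-C2 measuring 1.52 Å in the path's last minimum.

What remains is the energy: how high is the barrier, and where does the step finish? For these energies, values are gas-phase electronic energy, measured from the minimum at the start of the path. The source of coordinates and energies is OrbMol v2 (a neural network potential). The calculation finds a barrier that comes to 2.7 kcal/mol. The closure of the ring comes with a reaction energy of -33.8 kcal/mol from start to end of the path. The barrier belongs to one initial conformer. The potential aims to copy ωB97M-V in def2-TZVPD.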